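The forecaster had the drawn structures and the bonds that change in front of it, and no number of the calculation: no energy, no distance at the saddle point and no charge. As drawn, the step is `CC(C)c1ccc[n:5][c:8]1[N:9]=[N+:7]=[N-:4]>>CC(C)c1ccc[n:5]2[c:8]1[n:9][n:7][n:4]2`. The step drawn here, read from left to right, is an azide-tetrazole ring closure.

The reactant has a six-membered pyridine ring with the ring nitrogen N5. The neighbouring ring carbon C8 carries the azide chain, and the ring carbon on the other side of C8 carries an isopropyl group. The chain runs from N9 through N7 to the terminal atom N4, with a formal positive charge on N7 and a formal negative charge on N4. No bond breaks as drawn, and N5-N4 is the one bond that forms. The product holds a five-membered ring fused to the six-membered ring, and its drawing carries no formal charge.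

The forecaster reasoned that the lone pair on N5 would attack N4 in a six-electron ring closure. In the forecaster's view that lone pair would point at N4 once the azide leaned toward N5. The forecaster pictured the isopropyl group pushing the azide toward N5. It assumed that the lowest reactant minimum would already be the reactive rotamer. No conformational penalty of note would then hide in the barrier. The forecaster argued that electron density would shift into the new ring as N5 approached N4. That shift should stabilize the closing ring and should keep the barrier in check. The forecaster concluded with a figure for the barrier from these points. The forecaster expected N5-N4 at the transition state to be inside a van der Waals contact yet distant from its final length. It expected the azide to be partly planarized by that point, and it judged the transition state to be central between reactant and product.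

From here the account turns to the calculation. Unless something else is named, an energy here is an electronic energy at ωB97M-V/def2-TZVP on geometries from B3LYP-D3(BJ)/def2-SVP in the gas phase, and a barrier is counted from the reactant at its lowest located minimum. The path has a single stage. The height of the climb to the saddle point is the first quantity to settle. On the geometries optimised at B3LYP-D3(BJ)/def2-SVP, the saddle point's and those of the minima on both sides, the barrier in electronic energy above the reactant at its lowest located minimum in the gas phase comes to 19.4 kcal/mol at B3LYP-D3(BJ)/def2-SVP, 16.8 kcal/mol at B3LYP-D3(BJ)/6-31G(d), 23.2 kcal/mol at M06-2X/def2-TZVP, 19.8 kcal/mol at PBE0-D3(BJ)/def2-SVP and 19.6 kcal/mol at ωB97M-V/def2-TZVP. The blind forecast of 22.0 kcal/mol for the barrier in electronic energy above the reactant at its lowest located minimum at ωB97M-V/def2-TZVP//B3LYP-D3(BJ)/def2-SVP in the gas phase lies 2.4 kcal/mol over the calculated value. The step closes at the product, with a reaction energy in electronic energy between the separate, relaxed molecules of the two sides at ωB97M-V/def2-TZVP//B3LYP-D3(BJ)/def2-SVP in the gas phase that comes to -6.8 kcal/mol.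

A continuum around the molecule is the next question. Going from the gas phase to a conductor-like polarizable continuum model of toluene at B3LYP-D3(BJ)/def2-SVP, in electronic energy, moves the barrier, counted from the reactant at its lowest located minimum, by 0.2 kcal/mol, which counts as about the same. Also, going from the gas phase to the SMD (solvation model based on density) continuum model of toluene at B3LYP-D3(BJ)/def2-SVP, in electronic energy, moves the barrier, counted from the reactant at its lowest located minimum, by 0.9 kcal/mol, which counts as about the same. A second solvent comes next: going from the gas phase to a conductor-like polarizable continuum model of acetonitrile at B3LYP-D3(BJ)/def2-SVP, in electronic energy, moves the barrier, counted from the reactant at its lowest located minimum, by 0.5 kcal/mol, which counts as about the same. Then, going from the gas phase to the SMD (solvation model based on density) continuum model of acetonitrile at B3LYP-D3(BJ)/def2-SVP, in electronic energy, lowers the barrier, counted from the reactant at its lowest located minimum, by 1.2 kcal/mol.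

The geometry of the closing ring comes now. The optimised saddle point has an N5-N4 distance of 2.02 Å at the transition state. The forecast of 1.95 Å for N5-N4 is 0.07 Å shorter than the calculated value and counts as a hit. The optimised structure at the other end has an N5-N4 distance of 1.35 Å at the product end of the path.

The electrons are the remaining question. The bond orders are of Wiberg's kind, in the IAO basis and the charges are IAO charges, at B3LYP-D3(BJ)/def2-SVP. At N5 the calculation places a charge of -0.31 e on N5 at the reactant end of the path, beside a charge of -0.19 e on N5 at the transition state. At N4 it places a charge of -0.13 e on N4 at the reactant end of the path, beside a charge of -0.07 e on N4 at the transition state. The saddle point carries an N5-N4 bond order of 0.41, a C8-N9 bond order of 1.15 and an N7-N4 bond order of 2.11. N5-N4 stands at 34% of its change in bond order. As for the position of the saddle point along the path, the blind forecast that the transition state would be central does not hold: the transition state is early.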